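I start with what is drawn: `O=C/[C:6](=[CH:4]\CCCC[CH:5]=[CH2:1])[CH:8]=[CH2:2]>>O=C[C:6]1=[CH:8][CH2:2][CH2:1][C@@H:5]2CCCC[C@H:4]21`. C6 carries the aldehyde group and stands between C4 and C8. C4 is double-bonded to C6 and carries a chain of four methylene groups. That chain ends at C5. C5 is double-bonded to C1, a methylene end. C8 is double-bonded to C2, another methylene end.

The step drawn here, read from left to right, is an intramolecular Diels-Alder reaction.

I map the atoms. The four-carbon unit is C4, C6, C8, C2. The two-carbon unit is C5, C1, tied to C4 by the chain. C4-C5 forms. C2-C1 forms. C6-C8 rises to a double bond. C4-C6 drops to a single bond, C8-C2 drops to a single bond, and C5-C1 drops to a single bond. Now I count the new ring of the product: C4, C6, C8, C2, C1, C5, six atoms. The chain closes a second six-membered ring through C4 and C5, and the aldehyde group stays on C6.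

The saddle point and the minima on both sides were optimised at B3LYP-D3(BJ)/def2-SVP. The saddle point is trans: the two rings meet at a reacting carbon-carbon bond, and the ring fusion there is trans. How high is the barrier? How far does that number differ from level to level? And what of the reaction energy?

The setting, unless another is named: electronic energy, B3LYP-D3(BJ)/def2-SVP, the gas phase, with a barrier measured from the reactant at its lowest located minimum. I begin with the geometry's own level, where the calculation finds a barrier of 20.3 kcal/mol at B3LYP-D3(BJ)/def2-SVP in the gas phase, in electronic energy, above the reactant at its lowest located minimum.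

Every other level is a single point on those geometries. I take them one at a time. First comes a barrier of 24.7 kcal/mol at M06-2X/def2-TZVP//B3LYP-D3(BJ)/def2-SVP in the gas phase, in electronic energy, above the reactant at its lowest located minimum. The next single point brings a barrier of 25.8 kcal/mol at ωB97X-D/6-311+G(d,p)//B3LYP-D3(BJ)/def2-SVP in the gas phase, in electronic energy, above the reactant at its lowest located minimum. The remaining one comes to a barrier of 26.4 kcal/mol at ωB97X-D/def2-TZVP//B3LYP-D3(BJ)/def2-SVP in the gas phase, in electronic energy, above the reactant at its lowest located minimum.

Now the product end of the step, in the same order of levels. I start from a -43.2 kcal/mol reaction energy at B3LYP-D3(BJ)/def2-SVP in the gas phase, in electronic energy, between the reactant and the product, each at its lowest located minimum. Then I write down a -43.5 kcal/mol reaction energy at M06-2X/def2-TZVP//B3LYP-D3(BJ)/def2-SVP in the gas phase, in electronic energy, between the reactant and the product, each at its lowest located minimum. Next stands a -46.9 kcal/mol reaction energy at ωB97X-D/6-311+G(d,p)//B3LYP-D3(BJ)/def2-SVP in the gas phase, in electronic energy, between the reactant and the product, each at its lowest located minimum. I close with a -45.9 kcal/mol reaction energy at ωB97X-D/def2-TZVP//B3LYP-D3(BJ)/def2-SVP in the gas phase, in electronic energy, between the reactant and the product, each at its lowest located minimum.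

Back to the barrier. I set each single point against the geometry's own level, one at a time. Set against B3LYP-D3(BJ)/def2-SVP, M06-2X/def2-TZVP//B3LYP-D3(BJ)/def2-SVP raises the barrier, counted from the reactant at its lowest located minimum, by 4.4 kcal/mol; both barriers are in electronic energy in the gas phase. Next, set against B3LYP-D3(BJ)/def2-SVP, ωB97X-D/6-311+G(d,p)//B3LYP-D3(BJ)/def2-SVP raises the barrier, counted from the reactant at its lowest located minimum, by 5.5 kcal/mol; both barriers are in electronic energy in the gas phase. And finally, set against B3LYP-D3(BJ)/def2-SVP, ωB97X-D/def2-TZVP//B3LYP-D3(BJ)/def2-SVP raises the barrier, counted from the reactant at its lowest located minimum, by 6.1 kcal/mol; both barriers are in electronic energy in the gas phase.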